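`c1cc([B:8](c2ccncc2)[CH2:2][C:5]#[N:6])ccn1`

Let's start with what is drawn on the board. Boron, B8, carries two pyridine rings and a methylene carbon, C2. That carbon carries the cyano group, whose carbon C5 is triple-bonded to the terminal nitrogen N6. The nitrogen therefore stands at the far end of a three-atom chain, counted from the carbon that holds boron.

We write the reaction as drawn: `c1cc([B:8](c2ccncc2)[CH2:2][C:5]#[N:6])ccn1>>c1cc([B:8](c2ccncc2)[N:6]=[C:5]=[CH2:2])ccn1`. As drawn, from left to right, this step is a 1,3 shift of boron from carbon to nitrogen in alpha-boryl nitriles.

Now we read the two sides against each other. B8-N6 forms and B8-C2 breaks. C2-C5 gains double-bond character. C5-N6, triple on the left, is drawn double on the right. The two pyridine rings stay on boron, and the chain now ends in a methylene end.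

We have the saddle point and the minima on both sides as geometries optimised at B3LYP-D3(BJ)/def2-SVP in the gas phase. We keep those geometries, and every other level we use is a single point on them. What, then, does it cost to carry boron from C2 to N6? And how far does that number differ from level to level? For everything that comes next, here the level is B3LYP-D3(BJ)/def2-SVP in the gas phase, energies are told in electronic energy and a barrier is measured from the reactant at its lowest located minimum, save where something else is named.

We take the change of basis set to begin with, keeping the B3LYP-D3(BJ) name on the board. From B3LYP-D3(BJ)/def2-SVP to B3LYP-D3(BJ)/6-31G(d)//B3LYP-D3(BJ)/def2-SVP the barrier, counted from the reactant at its lowest located minimum, moves by 0.6 kcal/mol: the two values count as about the same; both barriers are in electronic energy in the gas phase.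

Next we change the functional and keep def2-SVP. From B3LYP-D3(BJ)/def2-SVP to PBE0-D3(BJ)/def2-SVP//B3LYP-D3(BJ)/def2-SVP the barrier, counted from the reactant at its lowest located minimum, falls by 3.9 kcal/mol; both barriers are in electronic energy in the gas phase.

With those shifts on the board, we can write down the barriers themselves. As for their values, on the geometries optimised at B3LYP-D3(BJ)/def2-SVP, the saddle point's and those of the minima on both sides, the barrier in electronic energy above the reactant at its lowest located minimum in the gas phase comes to 25.4 kcal/mol at B3LYP-D3(BJ)/def2-SVP, 26.0 kcal/mol at B3LYP-D3(BJ)/6-31G(d) and 21.5 kcal/mol at PBE0-D3(BJ)/def2-SVP.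

What about the two ends of the step, the product set against the reactant? The step comes with a -9.2 kcal/mol reaction energy in electronic energy between the reactant and the product, each at its lowest located minimum at B3LYP-D3(BJ)/def2-SVP in the gas phase. Beside it we write a -5.3 kcal/mol reaction energy in electronic energy between the reactant and the product, each at its lowest located minimum at B3LYP-D3(BJ)/6-31G(d)//B3LYP-D3(BJ)/def2-SVP in the gas phase. Then comes a -8.7 kcal/mol reaction energy in electronic energy between the reactant and the product, each at its lowest located minimum at PBE0-D3(BJ)/def2-SVP//B3LYP-D3(BJ)/def2-SVP in the gas phase.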